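In `C=[C:2]=[CH:4][CH2:3]C.O=[C:7]=[NH:9]>>C=[C:2]([C:7](=O)[NH2:9])/[CH:4]=[CH:3]\C`, C7-C2 forms, N9-H3 forms and C3-H3 breaks. By its class are meant the steps of two public data sets, computed anew, that share its pattern of bonds formed, broken and changed in order between the same elements.

The one molecule, `C=[C:2]=[CH:4][CH2:3]C`, is an allene with an ethyl group at one end. Its three-carbon chain runs from a methylene end through the central carbon C2 to C4, which carries one hydrogen and the ethyl group. C3 is the methylene carbon of that ethyl group: it is bonded to C4, to a methyl group, to a hydrogen that takes no part in the step, and to H3, the hydrogen that moves. The other molecule, `[NH:9]=[C:7]=O`, is isocyanic acid, a chain of oxygen, C7 and N9, with C7 double-bonded to both neighbours and one hydrogen on N9.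

C2 and C7 both start with no hydrogen on them, and C7-C2 forms between these two carbons. C3-H3 breaks and N9-H3 forms, which carries H3 from carbon to nitrogen. C2-C4 drops to a single bond, C4-C3 rises to a double bond, and C7-N9 drops to a single bond. The double bond from C2 to the methylene end and the double bond from C7 to oxygen stand as drawn on both sides. At the saddle point the reacting atoms form a ring of six atoms: C2, C7, N9, H3, C3 and C4.

New in the product, `C=[C:2](/[CH:4]=[CH:3]\C)[C:7]([NH2:9])=O`, are a primary amide group on C2, with two hydrogens on N9, and a double bond between C4 and C3, drawn with the methyl group on C3 cis to C2.

The geometries come from B3LYP-D3(BJ)/def2-SVP; the barriers, electronic energies in the gas phase, count from the separated molecules. From M06-2X/def2-TZVP to ωB97M-V/def2-TZVP this step's barrier goes from 40.6 kcal/mol to 40.6 kcal/mol: by 0.0 kcal/mol. For that change the class's median is +1.4 kcal/mol over 52 steps computed alike; eight of ten lie between +0.3 kcal/mol and +2.1 kcal/mol; this step lies under the lower end of that span. In eight of ten or more of these steps the class's median, added to the barrier at M06-2X/def2-TZVP, gave the barrier at ωB97M-V/def2-TZVP to within 1.1 kcal/mol: on a next step of the class computed alike allow for that much. For this step the sum did not come within the allowance: 42.0 kcal/mol, 1.4 kcal/mol from its barrier at ωB97M-V/def2-TZVP; with nothing added the two barriers lie 0.0 kcal/mol apart; this step is itself among the 52 steps counted.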